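`C/[N:8]=[N+:2](\C)[N-:3]C(=O)C(F)(F)F.C1C[CH:5]=[CH:7]O1`

N8-C7 and N3-C5 form in `C/[N:8]=[N+:2](\C)[N-:3]C(=O)C(F)(F)F.C1C[CH:5]=[CH:7]O1>>C[N:8]1[N:2](C)[N:3](C(=O)C(F)(F)F)[C@H:5]2CCO[C@@H:7]12`. The step drawn here, read from left to right, is a 1,3-dipolar cycloaddition of an azimine to an alkene. Nothing is drawn as broken outright: N8-N2 drops to a single bond, and C7-C5 drops to a single bond.

Left-hand molecule: a chain of three nitrogens, with N8 doubly bonded to N2 and N2 singly bonded to N3. N2 bears the formal plus charge, N3 the formal minus charge. N8 and N2 each carry a methyl group. N3 carries a trifluoroacetyl group, attached through its carbonyl carbon.

Right-hand molecule: a five-membered ring of one oxygen and four carbons, with the double bond between C7 and C5. C7 carries one hydrogen and the ring oxygen. C5 carries one hydrogen and a ring methylene, and a second methylene links that one to the oxygen.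

Pairing to keep straight: the end nitrogen with the methyl group, N8, goes to the oxygen-bearing carbon C7, and the acylated nitrogen N3 goes to C5. The product has a five-membered ring of N8, N2, N3, C5 and C7, and it shares the C5-C7 bond with the oxygen ring. It is drawn with no formal charges, and C5 and C7 are drawn as stereocentres. At the saddle point the reacting atoms form a ring of five atoms, and the geometry is endo: the rest of the ring that holds C7 and C5 points to the side of the middle atom, N2.

The barriers told here are electronic energies, all at B3LYP-D3(BJ)/def2-SVP; every structure stays as optimised in the gas phase; a solvent model changes the energy alone; as its zero a barrier has the separated molecules. In the gas phase this step's barrier is 3.1 kcal/mol; in a conductor-like polarizable continuum model of toluene it is 6.2 kcal/mol: a change of +3.1 kcal/mol. Taking the 203 counted steps of the class together, the median of the shifts is +2.3 kcal/mol, and +1.0 kcal/mol to +3.5 kcal/mol is the span of eight in ten; this step belongs to those counted and lies within that span. Should a further step of the class come up, to get the barrier in the conductor-like model of toluene, add 2.3 kcal/mol to the one in the gas phase; the margin on that is 1.3 kcal/mol, the farthest that the span runs from its median; the margin tells how well the one medium's barrier can stand in for the other's, nothing on the continuum model's accuracy; more than half of the median shift is margin here (1.3 kcal/mol of 2.3 kcal/mol): the direction carries to a further step, the size much less so. This step's barrier by the rule is 3.1 kcal/mol plus 2.3 kcal/mol, which is 5.4 kcal/mol, beside 6.2 kcal/mol computed in the conductor-like model of toluene, and that leaves 0.8 kcal/mol, inside the margin; without the 2.3 kcal/mol of the rule the gap is 3.1 kcal/mol. On the same geometries the more reliable ωB97M-V/def2-TZVP gives this step a gas-phase barrier of 12.4 kcal/mol.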